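Notes to self, structures first: `O(C[CH:5]=[CH2:6])c1ccc(/C=C2\Cc3c(cc(O)cc3)C2=O)c(OC)[c:8]1>>c1c2C(=O)/C(Cc2ccc1O)=C/c1c(OC)[c:8]2[C@H:5]([CH2:6])COc2cc1`. C8 is the aromatic carbon that carries the unpaired electron in the reactant. One ring neighbour of C8 bears the methoxy group, and the other bears the allyl ether oxygen. C5 is the inner alkene carbon of the allyl group, joined to the methylene on that oxygen, and C6 is the terminal alkene carbon. One bond forms, C5-C8. C6-C5 falls to a single bond, and in the product C6 is a methylene carrying the unpaired electron.

The change drawn is an attack of an aryl radical on an allyl group that makes a five-membered ring.

The forecaster reasoned that the unpaired electron sat in an orbital with substantial s character. It argued that such a radical would be very reactive. The forecaster reasoned that the new carbon-carbon sigma bond would far outweigh the alkene pi bond given up; it expected a strongly exothermic step with an early transition state. It thought the main costs would be turning the allyl chain into position and the constraint of closing the ring. The forecaster expected a limited entropy loss, since the tether had few rotors. The forecaster judged that the methoxy group would leave the in-plane approach open. An early transition state should leave C5-C8 well beyond a normal single bond, though the forecaster thought the ring closure would constrain the approach somewhat.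

Now the saddle point. The calculated structure has a C5-C8 distance of 2.26 Å at the saddle point and C6-C5 measuring 1.35 Å at the saddle point. On the forming bond, the forecast of 2.30 Å for C5-C8 is 0.04 Å longer than the calculated value. For comparison, the two outer pictures give C6-C5 at 1.32 Å at the path's start and C6-C5 measuring 1.49 Å at the path's end, alongside C5-C8 measuring 1.52 Å at the end of the path.

How high is the step? Gas-phase free energy (298 K and 1 atm, low modes after Grimme) is meant, measured from the reactant-side minimum. The neural network potential OrbMol v2 produced the energies and coordinates. The calculation finds a 4.1 kcal/mol barrier. The blind guess of 6.5 kcal/mol for the barrier lies 2.4 kcal/mol over the calculated value. Where does the step come out? It has a reaction energy of -28.4 kcal/mol, between the path's two minima. The path was traced from one starting conformer. The potential stands in for ωB97M-V/def2-TZVPD.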